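The drawing `CC(=O)[CH:4]=[N+:7]=[N-:2].C/[N:1]=[CH:8]/CCC#N>>CC(=O)[C@@H:4]1[N:7]=[N:2][N:1](C)[C@@H:8]1CCC#N` puts an acetyl group and one hydrogen on C4, the carbon end of the diazo unit, and, in the other molecule, a methyl group on N1 and, on C8, one hydrogen and a chain of two methylene groups that ends in a cyano group. As drawn, from left to right, this step is a 1,3-dipolar cycloaddition of a diazo compound to an imine. In `CC(=O)[CH:4]=[N+:7]=[N-:2]`, C4 is double-bonded to N7 and N7 to N2, with the positive formal charge on N7 and the negative one on N2. In `C/[N:1]=[CH:8]/CCC#N`, N1 and C8 share a double bond. Two bonds form: C4-C8, joining the carbon ends of the two molecules, and N2-N1, joining their nitrogen ends. C4-N7 drops to a single bond, and C8-N1 drops to a single bond. The product `CC(=O)[C@@H:4]1[N:7]=[N:2][N:1](C)[C@@H:8]1CCC#N` has a five-membered ring of C4, N7, N2, N1 and C8, carries no formal charges, and has stereocentres at C4 and C8. All barriers rest on electronic energies from B3LYP-D3(BJ)/def2-SVP; barriers are heights above the separated molecules; the geometries are those optimised in the gas phase, and a solvent model enters by single-point energies on them. From a conductor-like polarizable continuum model of acetonitrile to the SMD (solvation model based on density) continuum model of acetonitrile this step's barrier goes from 22.8 kcal/mol to 21.9 kcal/mol: the change of model shifts the barrier by -0.9 kcal/mol. Among the steps counted for the class, 65 in all, the same change of model shifts the barrier by -0.9 kcal/mol in the median, and by -1.5 kcal/mol to -0.4 kcal/mol in eight of ten; this step, itself counted, lies within that span. As for a further step of this class, take 0.9 kcal/mol off its barrier in the conductor-like model of acetonitrile to estimate the one in the SMD model of acetonitrile; the margin that goes with the estimate is 0.6 kcal/mol, the span's greatest distance from the median; the margin speaks of the shift alone and leaves open whether either model is right; more than half of the median shift is margin here (0.6 kcal/mol of 0.9 kcal/mol): the direction carries to a further step, the size much less so. For the step at hand, 22.8 kcal/mol less 0.9 kcal/mol gives 21.9 kcal/mol, the very value computed in the SMD model of acetonitrile, to the tenth; had nothing been taken off, 0.9 kcal/mol would lie between the two.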